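The one bond to be broken in `CO[C@:4]1(c2ccncc2)[CH:9]=[CH:1][C:6]1=O>>CO/[C:4](c1ccncc1)=[CH:9]\[CH:1]=[C:6]=O` is C6-C4. As drawn, from left to right, this step is an electrocyclic ring opening of a cyclobutenone to a vinylketene. The reactant, `CO[C@:4]1(c2ccncc2)[CH:9]=[CH:1][C:6]1=O`, is a four-membered carbocycle whose ring atoms run C4, C9, C1, C6 and back to C4. C6 is the ketone carbon of the ring and bears the exocyclic oxygen through a double bond. C1 and C9 each bear one hydrogen and are joined by the ring double bond. C4 is the saturated ring carbon and a stereocentre: beyond its ring bonds to C6 and C9, it bears a methoxy group through oxygen and a pyridine ring through the carbon opposite the ring nitrogen. These two substituents stay on C4 throughout the drawn change, and the carbonyl oxygen stays on C6. The ring bond C6-C4 breaks. C1-C9 drops to a single bond. C9-C4 rises to a double bond, and C6-C1 rises to a double bond. The four former ring atoms now form the open chain of the product, `CO/[C:4](=[CH:9]\[CH:1]=[C:6]=O)c1ccncc1`. C4 is a trigonal alkene carbon bearing the methoxy group and the pyridine ring, C9 keeps its hydrogen, and C6 is the central carbon of a cumulated unit, doubly bound to both C1 and oxygen. As drawn, the methoxy oxygen and C1 stand on the same side of C9-C4. The geometries come from B3LYP-D3(BJ)/def2-SVP; the barriers, electronic energies in the gas phase, count from the minimum at the reactant end of the path. At M06-2X/def2-TZVP this step's barrier is 30.7 kcal/mol, at ωB97M-V/def2-TZVP 32.4 kcal/mol: a move by +1.7 kcal/mol. That move has a median of +1.0 kcal/mol in its class (95 steps computed alike) and runs from +0.6 kcal/mol to +1.5 kcal/mol in eight of ten: this step lies over the upper end of that span. For a next step of this class computed alike: add the class's median to the barrier at M06-2X/def2-TZVP and allow for 0.5 kcal/mol: in eight of ten or more of these steps the sum lay that near the barrier at ωB97M-V/def2-TZVP. For this step the sum is 31.7 kcal/mol and the barrier at ωB97M-V/def2-TZVP 32.4 kcal/mol: 0.7 kcal/mol apart, outside the allowance; taken as it is, the barrier at M06-2X/def2-TZVP misses that at ωB97M-V/def2-TZVP by 1.7 kcal/mol; this step is one of the 95 steps counted.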